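`C[Si](C)(C)O[C@@H:7]1[C:2](C)=[CH:8][O:5]1`

Reactant first. It is a four-membered ring with one oxygen and three carbons. C7 bears a hydrogen and the trimethylsilyloxy group and is bonded to O5 and C2. C2 bears a methyl group and is doubly bonded to C8. C8 bears one hydrogen and is bonded to O5. So the silyl-bearing oxygen sits on C7, and the methyl group sits on the neighbouring C2.

The step as drawn: `C[Si](C)(C)O[C@@H:7]1[C:2](C)=[CH:8][O:5]1>>C[Si](C)(C)O/[CH:7]=[C:2](\C)[CH:8]=[O:5]`. Reading the two sides against each other, O5-C7 breaks. O5-C8 rises to a double bond. C2-C7 rises to a double bond. C8-C2 drops to a single bond. What remains is an open chain, with the carbonyl at C8 and the silyl ether oxygen on C7; the methyl group stays on C2.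

The step drawn here, read from left to right, is a four-electron ring opening of a 2H-oxete.

What is open for my notes: how high is the barrier of this step, from which point is it counted, and how far does the number move when the level of theory changes on the same geometries?

For everything below, the level is ωB97M-V/def2-TZVP//B3LYP-D3(BJ)/def2-SVP in the gas phase and the energies are given in electronic energy, unless something else is named; a barrier is counted from the reactant at its lowest located minimum. The calculation puts the saddle point at a 17.4 kcal/mol barrier in electronic energy above the reactant at its lowest located minimum at ωB97M-V/def2-TZVP//B3LYP-D3(BJ)/def2-SVP in the gas phase.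

Now the starting point of the count. One molecule goes in, so there are no separated partners to count from. The reactant end of the path is a minimum of its own, and it makes a starting point too. Counted from there, the saddle point carries a 17.4 kcal/mol barrier in electronic energy above the minimum at the reactant end of the path at ωB97M-V/def2-TZVP//B3LYP-D3(BJ)/def2-SVP in the gas phase.

Next, the level of theory, all side by side. With the saddle point and the minima on both sides kept as optimised at B3LYP-D3(BJ)/def2-SVP, the barrier in electronic energy above the reactant at its lowest located minimum in the gas phase comes to 14.7 kcal/mol at B3LYP-D3(BJ)/def2-SVP, 13.5 kcal/mol at B3LYP/6-31G(d), 19.7 kcal/mol at M06-2X/6-311+G(d,p), 18.8 kcal/mol at ωB97X-D/def2-SVP and 17.4 kcal/mol at ωB97M-V/def2-TZVP.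

Going through the row one at a time, set against B3LYP-D3(BJ)/def2-SVP, B3LYP/6-31G(d)//B3LYP-D3(BJ)/def2-SVP lowers the barrier, counted from the reactant at its lowest located minimum, by 1.2 kcal/mol, both in electronic energy in the gas phase. Next in the row, set against B3LYP-D3(BJ)/def2-SVP, M06-2X/6-311+G(d,p)//B3LYP-D3(BJ)/def2-SVP raises the barrier, counted from the reactant at its lowest located minimum, by 5.0 kcal/mol, both in electronic energy in the gas phase. And then, set against B3LYP-D3(BJ)/def2-SVP, ωB97X-D/def2-SVP//B3LYP-D3(BJ)/def2-SVP raises the barrier, counted from the reactant at its lowest located minimum, by 4.1 kcal/mol, both in electronic energy in the gas phase.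

Where does the step lead? The opening has a reaction energy in electronic energy between the minima at the two ends of the path at B3LYP-D3(BJ)/def2-SVP in the gas phase that comes to -27.7 kcal/mol. The step also shows a reaction energy in electronic energy between the minima at the two ends of the path at ωB97M-V/def2-TZVP//B3LYP-D3(BJ)/def2-SVP in the gas phase that comes to -23.4 kcal/mol.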